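`c1ccc(O[C:9](/[CH:8]=[CH:2]\[CH:5]=[CH2:1])=[CH2:6])cc1>>c1ccc(O[C:9]2=[CH:8][CH:2]=[CH:5][CH2:1][CH2:6]2)cc1`

`c1cncc([C:9](/[CH:8]=[CH:2]\[CH:5]=[CH2:1])=[CH2:6])c1>>c1cncc([C:9]2=[CH:8][CH:2]=[CH:5][CH2:1][CH2:6]2)c1`

Read from left to right, both reactions drawn here are of one class: each is a 6 pi electrocyclic ring closure.

The single change between the two structures lies on C9: the phenoxy member bears a phenoxy group there, the 3-pyridyl member a 3-pyridyl group. In the phenoxy member an oxygen atom links C9 to a benzene ring. In the 3-pyridyl member C9 is bonded directly to a carbon atom of a pyridine ring, and one ring carbon stands between that atom and the ring nitrogen. Each reactant is an open-chain conjugated triene with a methylene group at either end. In both reactions the two chain ends, C1 and C6, are joined: C1-C6 forms, and no bond breaks. C9-C6, C2-C8 and C1-C5 each drop to a single bond; C8-C9 and C5-C2 each rise to a double bond. The varied group therefore sits on a reacting atom, C9, which gains no new bond of its own and stands next to C6, one end of the new bond. Each product is a cyclohexadiene with its member's group on C9, a carbon of the ring's diene unit. The ring holds six carbon atoms.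

The numbers compared are electronic energies in the gas phase; a barrier means, for both members, the height above the reactant at its lowest located minimum; which barrier is the lower is said only for gaps over 1.0 kcal/mol; no structure is optimised anew for either level: the geometries are those of B3LYP-D3(BJ)/def2-SVP.

For the phenoxy member the barrier at B3LYP-D3(BJ)/def2-SVP is 26.9 kcal/mol, for the 3-pyridyl member it is 23.9 kcal/mol; the 3-pyridyl member's is the lower by 3.0 kcal/mol.

The barriers at ωB97M-V/def2-TZVP are 29.3 kcal/mol for the phenoxy member and 26.9 kcal/mol for the 3-pyridyl member: the two lie 2.4 kcal/mol apart, and the 3-pyridyl member has the lower barrier.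

Set against B3LYP-D3(BJ)/def2-SVP, ωB97M-V/def2-TZVP moves the phenoxy member's barrier by +2.4 kcal/mol and the 3-pyridyl member's by +3.0 kcal/mol; with its sign, as the 3-pyridyl member's barrier less the phenoxy member's, the gap reads -3.0 kcal/mol and then -2.4 kcal/mol: a move of 0.6 kcal/mol.

Taking the counted pairs of the class together, 108 pairs of 88 reactions, barriers move by 2.4 kcal/mol in the median, gaps by 0.7 kcal/mol, each taken without its sign; in eight of ten pairs the gap moves by 1.4 kcal/mol at most; the order that is called at B3LYP-D3(BJ)/def2-SVP, in 74 pairs, stands at ωB97M-V/def2-TZVP in 47, is turned round in none and is too close to call in 27; this pair is one of those counted.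

For a further pair of this class, the gap at ωB97M-V/def2-TZVP is usually found within 1.4 kcal/mol of the gap at B3LYP-D3(BJ)/def2-SVP; a barrier by itself moves by 2.4 kcal/mol in the median, at least twice as far as a gap (0.7 kcal/mol); none of these numbers says how accurate either level is.

With 0.6 kcal/mol, the move of this pair's gap lies within the allowance of 1.4 kcal/mol; and the order stands: the lower barrier is the 3-pyridyl member's at B3LYP-D3(BJ)/def2-SVP and at ωB97M-V/def2-TZVP.

How often such an estimate holds was counted on some computed cases of the class; for further cases it may hold less often.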